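Start with what sits at the reacting atoms in the drawing: `O=C(C(F)(F)F)[C:9]#[N+:4][S-:8].c1csc([CH:1]=[O:7])c1>>O=C(C(F)(F)F)[C:9]1=[N:4][S:8][O:7][C@H:1]1c1cccs1`. As drawn, from left to right, this step is a 1,3-dipolar cycloaddition of a nitrile sulfide to a carbonyl group. This way round is one of two ways in which these two partners could add; calculation alone does not settle which way such partners take in an experiment.

The nitrile sulfide, `O=C(C(F)(F)F)[C:9]#[N+:4][S-:8]`, has a chain of three reacting atoms: C9, N4 and S8. C9 and N4 share a triple bond, N4 carries a formal plus charge and S8 a formal minus charge. On C9 sits a ketone carbonyl, and the carbon of that carbonyl bears a trifluoromethyl group. The other partner, `c1csc([CH:1]=[O:7])c1`, is an aldehyde. C1 is its carbonyl carbon, double-bonded to O7, and it carries one hydrogen and a thiophene ring. The thiophene is attached through the ring carbon next to its sulfur.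

Two bonds form. C9-C1 joins the carbon end of the chain to the aldehyde carbon, and S8-O7 joins the sulfur end to the aldehyde oxygen. C1-O7 drops to a single bond. C9-N4 is drawn triple on the left of the arrow and double on the right, and the product carries no formal charges on N4 or S8. The product, `O=C(C(F)(F)F)[C:9]1=[N:4][S:8][O:7][C@H:1]1c1cccs1`, holds a five-membered ring in which C9, N4, S8, O7 and C1 stand in that sequence. C1 is a stereocentre there, drawn with one configuration, and its two substituents outside the ring are the hydrogen and the thiophene.

Nothing was optimised in a solvent model: the gas-phase geometries are kept, and the energy in such a model is computed on them as they are; a barrier is counted from the separated molecules; all barriers rest on electronic energies from B3LYP-D3(BJ)/def2-SVP. This step's barrier stands at 10.8 kcal/mol in the gas phase and at 13.3 kcal/mol in a conductor-like polarizable continuum model of acetonitrile: the change of medium shifts the barrier by +2.5 kcal/mol. Among the steps counted for the class, 49 in all, the median shift of the barrier is +3.8 kcal/mol; eight of ten lie between +2.1 kcal/mol and +5.4 kcal/mol; this step does not belong to those counted and lies within that span; this step carries the note above, and most steps with such a note were left out of such counts. Where a further step of this class comes in, to get the barrier in the conductor-like model of acetonitrile, add 3.8 kcal/mol to the one in the gas phase, the margin being 1.7 kcal/mol (so far does the span reach from its median); the margin takes up the spread of the shift: how near a continuum model comes to a real solvent is another matter. On the present step 10.8 kcal/mol plus 3.8 kcal/mol comes out at 14.6 kcal/mol; the calculation in the conductor-like model of acetonitrile gives 13.3 kcal/mol, a distance of 1.3 kcal/mol, inside the margin; with nothing added the gap would be 2.5 kcal/mol.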